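At the reactant end of the path, before any bond has started to change, there is one molecule, the cyclobutanone `CN(C)C(=O)C1CC(=O)C1`. With its atoms labelled, the step as drawn is `CN(C)C(=O)[C@H:6]1[CH2:9][C:2](=O)[CH2:7]1>>CN(C)C(=O)[CH:6]=[CH2:7].O=[C:2]=[CH2:9]`. The step drawn here, read from left to right, is a [2+2] cycloreversion of a cyclobutanone to a ketene and an alkene.

Going round the four-membered ring of the reactant, the atoms run C6, C9, C2, C7 and back to C6. C2 is the ring's carbonyl carbon: it bears the oxygen and no hydrogen. C9 and C7 are methylene carbons, and each of them stands between C2 and C6. C6 bears one hydrogen and the only substituent on the ring, the dimethylamide group. That group is joined to C6 through its own carbonyl carbon, which stands outside the ring, and its nitrogen carries two methyl groups. C2 and C6 therefore face each other across the ring, the one with its ring carbonyl group and the other with its dimethylamide group, and the two methylene carbons link them on either side.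

All four bonds of the ring take part in the step. C9-C6 breaks. C7-C2 breaks. These two bonds lie opposite each other in the ring and share no atom. One of them joins a methylene carbon to the carbon that holds the dimethylamide group, and the other joins a methylene carbon to the ring's carbonyl carbon. The remaining two ring bonds stay in place and change their order: C9-C2 rises to a double bond, and C6-C7 rises to a double bond.

One molecule thus becomes two, and no atom moves from one fragment to the other beyond what these four bonds describe. No hydrogen changes its carbon. C2 keeps its oxygen and, with C9 as the methylene end, makes up the ketene `C=C=O`, which carries no substituent. C6 keeps its hydrogen and its dimethylamide group and, with C7 as the methylene end, makes up the alkene `[CH2:7]=[CH:6]C(=O)N(C)C`. The dimethylamide group stays on C6 throughout, so in the product it stands directly on the carbon-carbon double bond of the alkene.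

Counted from the minimum at the reactant end of the path, the energies are electronic, at B3LYP-D3(BJ)/def2-SVP in the gas phase; how far a bond has come is measured by the share made of its change in Wiberg bond order from end to end of the path. The barrier comes to 48.9 kcal/mol, the reaction energy to +21.5 kcal/mol. At the saddle point C9-C6 measures 2.57 Å (bond order 0.28) and C7-C2 measures 1.74 Å (bond order 0.62). At the saddle point the two breaking bonds have come 54% of their way on the mean; its class, 32 steps computed alike, has a median of 52%, with eight of ten from 49% to 56%: this step lies inside that span. Up to a reaction energy of +22.7 kcal/mol, their median, these steps make up the less uphill half, with saddle points at a median of 51%; the other half at 52%: in this class the two halves do not part clearly; this step is of the less uphill half. Its class beside two others computed alike, in the order of their median reaction energies; each gives that median and the median of how far the bonds have come at the saddle points: an allylboration of an aldehyde, 67 steps: -36.4 kcal/mol, 38%; a transfer of two hydrogens from formic acid to a carbonyl group, drawn as one step, 66 steps: -17.7 kcal/mol, 42%; this step's class, 32 steps: +22.7 kcal/mol, 52%. Of every 100 steps of this step's class 97 have the bond in C9-C6's place further along at the saddle point, 0 the one in C7-C2's place, and in 3 the two are level or no call can be made; in this step C9-C6 is the further along.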